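Bonds to break in `N#C[C:2]1=[CH:3][CH:7]=[CH:6][CH2:8][S:1](=O)(=O)[CH2:5]1>>N#C[C:2](/[CH:3]=[CH:7]\[CH:6]=[CH2:8])=[CH2:5].O=[S:1]=O`: C8-S1 and C5-S1; what gets made is double bonds between atoms already joined. The step drawn here, read from left to right, is a cheletropic loss of sulfur dioxide from a 2,7-dihydrothiepine 1,1-dioxide to a hexa-1,3,5-triene whose middle double bond is cis along the chain. The reactant is a seven-membered ring, running S1, C5, C2, C3, C7, C6, C8 and back to S1. S1 carries two oxygens, each drawn double-bonded to it, and has two ring carbons as its other neighbours. C5 and C8 are those carbons, both methylene groups: C5 sits between S1 and C2, C8 between S1 and C6. C2 bears the cyano group and is double-bonded to C3. C6 and C7 hold the ring's other double bond, and each of C3, C6 and C7 carries one hydrogen. The two products are sulfur dioxide, which is S1 with its two oxygens, and an open chain. In that chain C2-C5 rises to a double bond, C7-C3 rises to a double bond and C8-C6 rises to a double bond, while C3-C2 drops to a single bond and C6-C7 drops to a single bond. C5 and C8 are now methylene ends of the chain, each bearing two hydrogens and no sulfur. The two barriers told here count from the reactant at its lowest located minimum; in this class one molecule passes through the saddle point; all at B3LYP-D3(BJ)/def2-SVP in the gas phase, the geometries and harmonic frequencies too. Zero-point energy is what a molecule's vibrations keep at absolute zero; a barrier takes in its change from starting point to saddle point. -2.9 kcal/mol: that is the correction of this step, whose barrier is 21.0 kcal/mol in electronic energy and 18.1 kcal/mol with zero-point energy. The class is counted over 109 steps: their median correction is -2.7 kcal/mol, and four in five of them fall between -3.0 kcal/mol and -2.5 kcal/mol; the step told here lies inside that range. To estimate a further step of this class, take 2.7 kcal/mol off its electronic barrier and expect to be within 0.3 kcal/mol, as for at least four in five counted steps. Checked on this step itself: 18.3 kcal/mol from the rule, 18.1 kcal/mol from the calculation, a distance of 0.2 kcal/mol, inside the margin. This step's electronic barrier is better taken from ωB97M-V/def2-TZVP, which on the same geometries gives 36.9 kcal/mol.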